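What barrier does the step `N#C[C@@H:9]1[C:5](=O)[CH:4]=[C:3]1C1CC1>>N#C/[CH:9]=[C:3](\C1CC1)[CH:4]=[C:5]=O` have, and what does its transition state look like?

The forecaster could see the structures, the bonds that change, the level and the medium; it could see no number of the calculation. The reactant is a four-membered ring with one carbon-carbon double bond and one carbonyl group. C5 carries the carbonyl oxygen, C9 carries the cyano group and a hydrogen, C4 carries a hydrogen, and C3 carries the cyclopropyl group. C5 is bonded to both C4 and C9, and C3 is bonded to both C4 and C9. The step drawn here, read from left to right, is an electrocyclic ring opening of a cyclobutenone to a vinylketene. Reading the two sides against each other, C5-C9 breaks. C5-C4 rises to a double bond, C3-C9 rises to a double bond, and C4-C3 drops to a single bond. The product is an open chain running from C9 over C3 and C4 to C5, with the cyano group at one end and the ketene oxygen at the other.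

The forecaster reasoned that C9 should acquire partial radical or anionic character as C5-C9 lengthens. It reasoned that the cyano group on C9 would delocalize that developing electron density. It expected this to lower the barrier relative to an unsubstituted cyclobutenone. It thought that the cyclopropyl group on C3 would stabilize the developing conjugation across C9, C3 and C4. The forecaster expected the bond at the transition state to be stretched beyond a normal single bond yet still clearly present. It pictured the ring as only partly twisted. It judged that such a structure would mark a central transition state.

Now the energies. Unless something else is named, an energy here is a free energy (harmonic, 1 M) at PBE0-D3(BJ)/def2-TZVP on geometries from B3LYP-D3(BJ)/def2-SVP in the gas phase, and a barrier is counted from the reactant at its lowest located minimum. For this step the calculation arrives at a 17.3 kcal/mol barrier in free energy (harmonic, 1 M) above the reactant at its lowest located minimum at PBE0-D3(BJ)/def2-TZVP//B3LYP-D3(BJ)/def2-SVP in the gas phase. The blind forecast of 25.0 kcal/mol for the barrier in free energy (harmonic, 1 M) above the reactant at its lowest located minimum at PBE0-D3(BJ)/def2-TZVP//B3LYP-D3(BJ)/def2-SVP in the gas phase was 7.7 kcal/mol too high. The overall balance of the step is a -4.9 kcal/mol reaction energy in free energy (harmonic, 1 M) between the separate, relaxed molecules of the two sides at PBE0-D3(BJ)/def2-TZVP//B3LYP-D3(BJ)/def2-SVP in the gas phase.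

Next comes the geometry of the bond that breaks. The optimised structures have a C5-C9 distance of 1.60 Å at the reactant end of the path and then a C5-C9 distance of 2.11 Å at the transition state. The forecast of 2.10 Å for C5-C9 was 0.01 Å too short, which counts as a hit.

The remaining question is how far each bond has come at the saddle point. By bond order is meant the Wiberg bond order in the IAO basis, by charge the IAO charge, at B3LYP-D3(BJ)/def2-SVP. Along the path the bonds change in one stage. The computed transition state carries a bond order of 0.40 for C5-C9 at the transition state and a bond order of 1.31 for C5-C4. Beside them stand a bond order of 1.19 for C3-C9 and a bond order of 1.41 for C4-C3. C5-C9 has covered 56% of the way to its product bond order. The blind forecast that the transition state would be central holds: the saddle point is central.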